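What could the forecaster see here, and what not? It could see the two structures, the level and the medium, and it was handed the list of bonds that change. It could see no energy, no distance and no bond order from the calculation. The reaction as drawn is `C[CH:3](O)[C:4](C)(O)[CH:9]=[C:7]=O>>C[CH:3](O)[C:7](=O)/[CH:9]=[C:4](\C)O`.

What do the structures themselves say? In the reactant, C3 carries a methyl group, a hydroxyl group and a hydrogen, and it is bonded to C4. C4 carries a methyl group and a hydroxyl group of its own, and it is bonded to C9. C9 is doubly bonded to C7, and C7 is doubly bonded to oxygen. In the product, C3 stands on C7 with its groups unchanged. The C3-C7 bond forms and the C3-C4 bond breaks. C4-C9 rises to a double bond, C7-C9 drops to a single bond, and C7 ends as a ketone carbon.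

From this the forecaster built its case. It reasoned that C3 would migrate across a cyclic array of the four atoms C3, C4, C9 and C7. The forecaster reasoned that a shift of this kind would be costly because the migrating group would have to bridge two carbons and because overlap in a four-centre array would be poor. It argued that two features would soften the cost. The electrophilic ketene carbon C7 should readily accept the new bond. The hydroxyl group on C4 should ease the departure of C3. The forecaster concluded that the barrier would stand below that of an unassisted alkyl shift. The migrating carbon should sit roughly midway between its old and new partners. The forecaster expected C3-C4 and C3-C7 to be long and similar at the transition state. The forecaster judged the transition state central since bond breaking and bond making should be comparably advanced.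

What has to be known before any of that can be tested? Is there a single saddle point between the two ends? The optimised structure has a single imaginary frequency of 468i cm-1, and the path runs in one stage. Which motion carries the molecule over it? Of the stretching of the two forming and breaking bonds in the imaginary mode, C3-C7 makes up 75%.

Next come the energies, and any height needs its terms stated: unless something else is named, an energy here is an electronic energy at ωB97M-V/def2-TZVP on geometries from B3LYP-D3(BJ)/def2-SVP in the gas phase, and a barrier is counted from the minimum at the reactant end of the path. How do the two ends of the path compare? The calculation gives a -4.5 kcal/mol reaction energy in electronic energy between the minima at the two ends of the path at ωB97M-V/def2-TZVP//B3LYP-D3(BJ)/def2-SVP in the gas phase. How high is the pass between them? The climb comes out as a 69.2 kcal/mol barrier in electronic energy above the minimum at the reactant end of the path at ωB97M-V/def2-TZVP//B3LYP-D3(BJ)/def2-SVP in the gas phase. The blind forecast of 36.0 kcal/mol for the barrier in electronic energy above the minimum at the reactant end of the path at ωB97M-V/def2-TZVP//B3LYP-D3(BJ)/def2-SVP in the gas phase lies 33.2 kcal/mol under the calculated value.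

What does the structure at the top look like? The bond that must break comes up for inspection, and the reactant has C3-C4 measuring 1.55 Å at the reactant end of the path. Then the optimised saddle structure has C3-C4 measuring 2.45 Å at the transition state. The forecast of 2.15 Å for C3-C4 is 0.30 Å shorter than the calculated value.

And the bond that must form? Its final value is C3-C7 measuring 1.54 Å at the product end of the path. The structure at the top has C3-C7 measuring 2.06 Å at the transition state. The forecast of 2.25 Å for C3-C7 is 0.19 Å longer than the calculated value. Set side by side, C3-C7 at the transition state, 2.06 Å, is shorter than C3-C4, 2.45 Å. The two lengths are less similar than the forecaster expected.

How much bonding stands behind those distances? That question needs a measure: the bond orders are of Wiberg's kind, in the IAO basis and the charges are IAO charges, at B3LYP-D3(BJ)/def2-SVP. Around the migrating carbon the calculation has C3-C7 with a bond order of 0.44 at the transition state and C3-C4 with a bond order of 0.24. Along the remaining chain stand C4-C9 with a bond order of 1.11 and C7-C9 with a bond order of 1.51.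

What of the migrating carbon's own charge? The reactant end has C3 with a charge of 0.10 e at the reactant end of the path, and the saddle structure has C3 with a charge of -0.02 e at the transition state.

How far along the way do these bond orders lie? C3-C7 has covered 46% of the way to its product bond order, and C3-C4 has covered 74% of the way to its product bond order. Bond breaking is thus further ahead of bond making than the forecaster expected. On average the two forming and breaking bonds stand at 60% of their change in bond order, and the calculation adds a synchronicity of 0.77 at the transition state. As to the look of the transition state, the blind forecast that the transition state would be central does not hold: this is a late transition state.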